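`CO[c:1]1o[cH:3][cH:5][cH:8]1.FC(F)[CH:4]=[O:9]`

What does exchanging the difluoromethyl group on C4 for an oxazol-2-yl group do to the barrier and to the transition state of this addition of a furan to an aldehyde?

The reaction as drawn for the difluoromethyl member is `CO[c:1]1o[cH:3][cH:5][cH:8]1.FC(F)[CH:4]=[O:9]>>CO[C@:1]12O[C@H:3]([CH:5]=[CH:8]1)[O:9][C@H:4]2C(F)F`; the other member uses the aldehyde `[O:9]=[CH:4]c1ncco1` in place of `[O:9]=[CH:4]C(F)F`. The methoxy group sits on C1 of the furan, and the ring oxygen joins C1 to C3. The group that varies sits on the carbonyl carbon C4, an atom that gains a bond, so the change stands directly at the reacting centre. Two bonds form: C1-C4 and C3-O9. In the same step C4-O9 drops to a single bond and C8-C5 rises to a double bond. At the transition state the reacting atoms form a ring of six atoms, exo in both members.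

The forecaster reasoned that the barrier would hang mostly on the electrophilicity of the aldehyde carbon and on any stabilisation of the starting aldehyde by the group. It argued that the difluoromethyl group would pull electron density from the carbonyl and give the aldehyde no conjugative stabilisation. The forecaster thought that the oxazol-2-yl group would conjugate with the carbonyl and stabilise the starting aldehyde; it reasoned that this conjugation would be partly lost on the way to a tetrahedral C4. The forecaster concluded that the difluoromethyl member would have the lower barrier, and it judged how wide the gap would be.

What follows is electronic energy at ωB97M-V/def2-TZVP on geometries from B3LYP-D3(BJ)/def2-SVP in the gas phase, with each barrier counted from the separated molecules, wherever nothing else is named. The blind forecast that the difluoromethyl member would have the lower barrier holds: the barrier in electronic energy above the separated molecules at ωB97M-V/def2-TZVP//B3LYP-D3(BJ)/def2-SVP in the gas phase for the difluoromethyl member, 20.1 kcal/mol, is lower than that for the oxazol-2-yl member, 22.4 kcal/mol. In the calculation, the barrier in electronic energy above the separated molecules at ωB97M-V/def2-TZVP//B3LYP-D3(BJ)/def2-SVP in the gas phase of the oxazol-2-yl member lies 2.3 kcal/mol above that of the difluoromethyl member. The blind forecast of 3.0 kcal/mol for the gap by which the difluoromethyl member would lie below the other, both barriers taken in electronic energy above the separated molecules at ωB97M-V/def2-TZVP//B3LYP-D3(BJ)/def2-SVP in the gas phase, came out 0.7 kcal/mol too large, which counts as a hit. For comparison, the barrier in electronic energy above the separated molecules at B3LYP-D3(BJ)/def2-SVP in the gas phase for the oxazol-2-yl member, 21.3 kcal/mol, is higher than that for the difluoromethyl member, 17.0 kcal/mol.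

The transition state of each member comes next. The charges are IAO charges and the bond orders are of Wiberg's kind, in the IAO basis, at B3LYP-D3(BJ)/def2-SVP. The transition state is central in both members. The group stands on C4. The bond to ask about at this point is C1-C4, and with it the charges on C1, C3 and C4. The two members are about the same in the share of its change in bond order that C1-C4 has made, the charge on C1, the charge on C3 and the charge on C4, all at the transition state.

The other new bond is C3-O9, which closes onto the carbonyl oxygen. Here the share of its change in bond order that C3-O9 has made at the transition state of the oxazol-2-yl member, 56%, is larger than that at the transition state of the difluoromethyl member, 44%. Within the oxazol-2-yl member, at the transition state of the oxazol-2-yl member, C3-O9 and C1-C4 are about equally far along. At O9 itself, the charge on O9 at the transition state of the oxazol-2-yl member, -0.43 e, is more positive than that at the transition state of the difluoromethyl member, -0.46 e. At the end of the step, the reaction energy in electronic energy between the separate, relaxed molecules of the two sides at ωB97M-V/def2-TZVP//B3LYP-D3(BJ)/def2-SVP in the gas phase for the difluoromethyl member, -6.7 kcal/mol, is lower than that for the oxazol-2-yl member, -1.6 kcal/mol.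

Does the share of bond-order change made by C3-O9 go along with the barrier here?

In this pair the lower barrier in electronic energy above the separated molecules at ωB97M-V/def2-TZVP//B3LYP-D3(BJ)/def2-SVP in the gas phase goes with the smaller share of its change in bond order that C3-O9 has made at the transition state.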